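Two reactions stand side by side. The propyl member is drawn as `C[N-:9][N+:1]#[C:6]C(F)(F)F.CCC/[CH:3]=[CH:2]\C>>CCC[C@@H:3]1[C:6](C(F)(F)F)=[N:1][N:9](C)[C@@H:2]1C`. The formyl member is drawn as `C[N-:9][N+:1]#[C:6]C(F)(F)F.C/[CH:2]=[CH:3]\C=O>>C[N:9]1[N:1]=[C:6](C(F)(F)F)[C@H:3](C=O)[C@@H:2]1C`. Both start from the same molecule `C[N-:9][N+:1]#[C:6]C(F)(F)F`, with a methyl group on N9 and a trifluoromethyl group on C6. Its partner carries a methyl group on C2 in both members. The one group that varies sits on C3: a propyl chain in one, a formyl group in the other. C3 is itself a reacting atom. It gains a bond, C6-C3, while C2 gains N9-C2 in the same step. Two bonds form, and the product holds a ring of five atoms.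

What does the group on C3 do to the barrier? And which of the two new bonds answers to it at the transition state, C6-C3 at the changed atom or N9-C2 at its neighbour?

The barrier comes up for an answer now. A word on the energies: unless something else is named, an energy here is an electronic energy at ωB97M-V/def2-TZVP on geometries from B3LYP-D3(BJ)/def2-SVP in the gas phase and a barrier is counted from the separated molecules. In the calculation, going from the formyl member to the propyl member raises the barrier in electronic energy above the separated molecules at ωB97M-V/def2-TZVP//B3LYP-D3(BJ)/def2-SVP in the gas phase by 2.5 kcal/mol, from 5.0 kcal/mol to 7.5 kcal/mol.

What do the two transition states look like at C3? The group stands there. The next bond to ask about is C6-C3. In the optimised structures, C6-C3 at the transition state of the formyl member, 2.43 Å, is longer than that bond at the transition state of the propyl member, 2.36 Å. As for bond orders, the bond orders are of Wiberg's kind, in the IAO basis, at B3LYP-D3(BJ)/def2-SVP. How far has C6-C3 come in each member? The share of its change in bond order that C6-C3 has made at the transition state of the formyl member, 21%, and that at the transition state of the propyl member, 24%, are about the same.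

What then of the bond at the neighbouring atom? N9-C2 joins C2 to the nitrogen that carries the methyl group. For its distance, N9-C2 at the transition state of the formyl member, 2.29 Å, is shorter than that bond at the transition state of the propyl member, 2.46 Å. On the scale of bond order, the share of its change in bond order that N9-C2 has made at the transition state of the propyl member, 19%, is smaller than that at the transition state of the formyl member, 25%.

How do the two new bonds stand against each other inside one member? At the transition state of the formyl member, N9-C2 and C6-C3 are about equally far along. And where on the path do the saddle points lie? The transition state is early in both members.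

Where does each step end? Both paths end in the drawn ring. For that end point, the reaction energy in electronic energy between the separate, relaxed molecules of the two sides at ωB97M-V/def2-TZVP//B3LYP-D3(BJ)/def2-SVP in the gas phase for the formyl member, -72.1 kcal/mol, is higher than that for the propyl member, -74.3 kcal/mol.

Does the C6-C3 distance at the transition state go along with the barrier here?

In this pair the lower barrier in electronic energy above the separated molecules at ωB97M-V/def2-TZVP//B3LYP-D3(BJ)/def2-SVP in the gas phase goes with the longer C6-C3 distance at the transition state.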